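Which bonds have to be made and broken in `N#Cc1ccc([C:8]#[N+:9][N-:6][C:7](c2ccccc2)=[O:4])cc1>>N#Cc1ccc(-[c:8]2[n:9][n:6][c:7](-c3ccccc3)[o:4]2)cc1`, and what margin belongs on a further step of the same class? The step drawn here, read from left to right, is a ring closure of an N-acyl nitrile imine to a 1,3,4-oxadiazole.

The bond to be made is C8-O4, and it joins the carbon at the far end of the nitrile imine unit to the carbonyl oxygen of the acyl group. No bond breaks outright. The other changes are changes of bond order. C7-O4, the carbonyl double bond of the reactant, drops to a single bond. N6-C7, a single bond in the reactant, rises to a double bond. C8-N9 is a triple bond in the reactant and a double bond in the product, when the product is written with localised bonds.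

The reactant is an open chain in which C8, N9, N6, C7 and O4 are linked in that order. It carries a formal positive charge on N9 and a formal negative charge on N6, and is neutral overall. C8 bears a benzene ring with a cyano group para to it, and C7 bears an unsubstituted phenyl ring. C8 has two neighbours in the reactant and three in the product, and O4 has one neighbour in the reactant and two in the product.

The product carries no formal charges. Its central unit is a five-membered ring of two carbons, two nitrogens and one oxygen. In that ring, O4 stands between C7 and C8, while N6 and N9 are bonded to each other.

Each reaction energy is taken between the reactant and the product, each at its lowest located minimum; both levels are run on one set of geometries, from B3LYP-D3(BJ)/def2-SVP; all energies are electronic energies in the gas phase. At B3LYP-D3(BJ)/def2-SVP this step's reaction energy is -33.1 kcal/mol; at ωB97M-V/def2-TZVP it is -42.3 kcal/mol; that is a shift of -9.2 kcal/mol. Within the class, over 134 counted steps, the median shift is -8.9 kcal/mol, with eight of ten between -9.7 kcal/mol and -8.1 kcal/mol; this step is among those counted and lies inside that span. As to a further step of the class, take 8.9 kcal/mol off the value at B3LYP-D3(BJ)/def2-SVP, and the result estimates its reaction energy at ωB97M-V/def2-TZVP, allowing 0.8 kcal/mol (how far the span above reaches from its median); such a margin covers the move from one level to the other and says nothing of the error left at the second. On this step: -33.1 kcal/mol less 8.9 kcal/mol gives -42.0 kcal/mol; the value computed at ωB97M-V/def2-TZVP is -42.3 kcal/mol; 0.3 kcal/mol apart, inside the margin.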